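Faced with `c1(=O)c2c([nH]c(=O)n1OS(=O)(C)=O)ncc[n:8]2.c1cc(ccc1[CH2:7][Br:4])F>>c1cc(ccc1[CH2:7][n+:8]1c2c(ncc1)[nH]c(n(c2=O)OS(C)(=O)=O)=O)F.[Br-:4]`, the forecaster reasoned that two neutral molecules should become a cation and an anion. The change drawn is a displacement of halide from an alkyl halide by the ring nitrogen of a pyridine-type ring. N8 is a ring nitrogen of the substrate, and C7 is the methylene carbon of the fluorobenzyl bromide, bonded to Br4. N8-C7 forms and C7-Br4 breaks, and the product side holds a cation with a positive N8 next to bromide.

The forecaster expected a heavy penalty for this separation of charge, and it judged that the transition state should be late and ion-pair-like. It reasoned that N8 should be a poor nucleophile, with its lone pair held tightly by an electron-poor ring system carrying two carbonyl groups and a sulfonyloxy group. The benzylic position was thought to help on the other side, since the benzene ring should stabilise a cation-like carbon and bromide should be a good leaving group. The forecaster assumed that the weak nucleophile would push the electronic barrier upward, and it expected a further free-energy cost from the lost translational and rotational freedom of the two partners. The carbon-bromine bond should be stretched well beyond its normal length. The forming N8-C7 bond should stay clearly longer than a finished bond, because the benzylic centre would tolerate a loose transition state and the nucleophile would be weak.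

Throughout what comes next, barriers count from the separate molecules, in gas-phase free energy (298 K and 1 atm, low modes treated after Grimme), unless said otherwise. The energies and structures were produced by a neural network potential named OrbMol v2. The height of the step comes first: the calculation yields a barrier of 48.3 kcal/mol. The blind guess of 36.0 kcal/mol for the barrier came out 12.3 kcal/mol too low. The barrier comes from one initial conformer.

The structure of the saddle point comes next, and here charges and Wiberg bond orders were computed with GFN2-xTB. The computed structure has a bond order of 0.55 for N8-C7 in the transition structure and a bond order of 0.20 for C7-Br4. Between the two partners, the substrate has given up charge at the saddle point, and the fluorobenzyl bromide has taken up charge at the saddle point. On the side of the leaving bromide, the reactant has C7-Br4 of length 1.96 Å at the path's start, and the transition state has a C7-Br4 separation of 2.76 Å at the saddle. The forecast of 2.60 Å for C7-Br4 was 0.16 Å too short. For the bond to the ring nitrogen, the product has an N8-C7 distance of 1.50 Å at the product end, and the computed transition state has N8-C7 measuring 1.86 Å at the transition state. The forecast of 2.02 Å for N8-C7 proved 0.16 Å too long. The potential imitates ωB97M-V/def2-TZVPD.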